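When `C[C@@H]1C=C(Cl)CC1=O` loses carbon monoxide, which of the two possible alkene products lies behind the lower barrier, and by how much?

The answer begins with the drawing. With its labels the starting molecule is `C[C@@H:4]1[CH:2]=[C:3](Cl)[CH2:8][C:7]1=[O:1]`. It is a five-membered ring that holds a carbonyl group and one ring double bond. C7 carries O1 and is bonded to C4 and C8. C4 carries the methyl group and is a stereocentre. C2 and C3 are the two carbons of the ring double bond, with the chlorine on C3, and C8 is a methylene carbon.

The reaction toward the E-alkene is `C[C@@H:4]1[CH:2]=[C:3](Cl)[CH2:8][C:7]1=[O:1]>>C/[CH:4]=[CH:2]/[C:3](Cl)=[CH2:8].[C-:7]#[O+:1]`. Two bonds break, C4-C7 and C8-C7, and both belong to C7, which leaves with O1 as carbon monoxide, `[C-]#[O+]`. The four ring carbons that remain open into a chain. C4-C2 rises to a double bond, C3-C8 rises to a double bond, C7-O1 rises to a triple bond and C2-C3 drops to a single bond. The stereocentre at C4 is gone in either product.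

The list of changing bonds is the same for both paths. The fork lies in the name of the new double bond between C4 and C2. The E-alkene, `[CH2:8]=[C:3](Cl)/[CH:2]=[CH:4]/C`, has the methyl group on C4 and the carbon C3 on opposite sides of that double bond. The Z-alkene, `C=C(Cl)/C=C\C`, has them on the same side. Three questions stand open. At each transition state, has one of the two breaking bonds come further than the other? How high is each barrier? And how do the two transition states compare?

Progress along a bond needs a measure. The bond orders are of Wiberg's kind, in the IAO basis and the charges are IAO charges, at B3LYP-D3(BJ)/def2-SVP.

Take the E-alkene path. From the reactant, C7 has to let go of both C4 and C8. Which of the two bonds has come further at the saddle point? At the E-alkene transition state, C4-C7 and C8-C7 are about equally far along.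

Now the Z-alkene path, with the same two bonds to ask about. Does either of them stand out at this saddle point? C8-C7 and C4-C7 are about equally far along at the Z-alkene transition state. And where on the way from reactant to products do these saddle points lie? In the calculation, the transition state is central in both paths.

Next comes the height of each saddle point. For these energies, the level is ωB97M-V/def2-TZVP//B3LYP-D3(BJ)/def2-SVP in the gas phase and the energies are given in electronic energy, unless something else is named; a barrier is counted from the reactant at its lowest located minimum. Both paths start from the same molecule, and from the E-alkene path to the Z-alkene path the barrier in electronic energy above the reactant at its lowest located minimum at ωB97M-V/def2-TZVP//B3LYP-D3(BJ)/def2-SVP in the gas phase goes up by 4.9 kcal/mol, from 54.3 kcal/mol to 59.2 kcal/mol. What verdict does this give at the fork? The E-alkene path is favoured over the Z-alkene path, of the paths computed.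

How do the two transition states compare in their bonds and charges? The atoms to look at are C4, C8 and C7, the three that hold the breaking bonds. The two paths are about the same in the share of its change in bond order that C4-C7 has made, the share of its change in bond order that C8-C7 has made, the charge on C4, the charge on C8 and the charge on C7, all at the transition state.

The products remain. Both sides contain the same carbon monoxide, and the two alkenes differ in the arrangement about the double bond between C4 and C2. How do the two product sides compare in energy? The reaction energy in electronic energy between the separate, relaxed molecules of the two sides at ωB97M-V/def2-TZVP//B3LYP-D3(BJ)/def2-SVP in the gas phase on the Z-alkene path, 27.2 kcal/mol, is higher than that on the E-alkene path, 22.4 kcal/mol.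

The level that supplied the geometries has its own pair of barriers, and here the barrier in electronic energy above the reactant at its lowest located minimum at B3LYP-D3(BJ)/def2-SVP in the gas phase on the E-alkene path, 51.6 kcal/mol, is lower than that on the Z-alkene path, 56.0 kcal/mol.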